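`C=[C:4]([C:1]#N)/[CH:7]=[N:6]/C`

What does a hydroxy group on C7 do to the shift of the cyano group from C4 to N6?

Let us begin with the drawings. The hydrogen member is `C=[C:4]([C:1]#N)/[CH:7]=[N:6]/C` and the hydroxy member is `C=[C:4]([C:1]#N)/[C:7](O)=[N:6]/C`. In both, C4 carries the cyano group and a methylene end, N6 carries a methyl group, and C7 stands between them with a double bond to N6. The labelled reaction of the hydroxy member is `C=[C:4]([C:1]#N)/[C:7](O)=[N:6]/C>>C=[C:4]=[C:7](O)[N:6](C)[C:1]#N`. C1 is the carbon of the cyano group. N6-C1 forms and C4-C1 breaks. C7-N6 drops to a single bond and C4-C7 rises to a double bond. The one change sits on C7, which bears hydrogen in one member and hydroxy in the other. C7 is bonded to both C4 and N6, and it takes part in neither the bond that forms nor the bond that breaks.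

What would one expect from the structures alone? The forecaster pictured a polar transition state with partial positive charge shared along the carbon-carbon-nitrogen fragment. It reasoned that a lone pair on the oxygen would feed that fragment. The forecaster argued that part of this donation would already be spent on the reactant, but that a developing positive charge would draw harder on the lone pair. It also reasoned that the hydroxy group would make N6 a better partner for the new bond to C1. The forecaster concluded that the hydroxy member would have the lower barrier by a moderate amount, since the middle of such a fragment should not be the strongest place for a donor.

Unless something else is named, an energy here is an electronic energy at ωB97M-V/def2-TZVP on geometries from B3LYP-D3(BJ)/def2-SVP in the gas phase, and a barrier is counted from the minimum at the reactant end of the path. On the direction of the effect, the blind forecast that the hydroxy member would have the lower barrier holds: the barrier in electronic energy above the minimum at the reactant end of the path at ωB97M-V/def2-TZVP//B3LYP-D3(BJ)/def2-SVP in the gas phase for the hydrogen member, 75.1 kcal/mol, is higher than that for the hydroxy member, 69.0 kcal/mol. The blind forecast of 3.0 kcal/mol for the gap by which the hydroxy member would lie below the other, both barriers taken in electronic energy above the minimum at the reactant end of the path at ωB97M-V/def2-TZVP//B3LYP-D3(BJ)/def2-SVP in the gas phase, came out 3.1 kcal/mol too small. In the calculation, the barrier in electronic energy above the minimum at the reactant end of the path at ωB97M-V/def2-TZVP//B3LYP-D3(BJ)/def2-SVP in the gas phase of the hydroxy member lies 6.1 kcal/mol below that of the hydrogen member.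

Now to each transition state, bond by bond. By bond order is meant the Wiberg bond order in the IAO basis, by charge the IAO charge, at B3LYP-D3(BJ)/def2-SVP. Start with the bond that forms, and look at the cyano carbon along with it. The two members are about the same in the N6-C1 distance and the charge on C1, all at the transition state. Next comes the bond that breaks. In the optimised structures, C4-C1 at the transition state of the hydrogen member, 1.87 Å, is shorter than that bond at the transition state of the hydroxy member, 1.91 Å. How do the two bonds stand against each other within one member? N6-C1 is further along than C4-C1 at the transition state of the hydrogen member. Along the path as a whole, the transition state is late in both members.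

Where does the step end? The products are `C=C=CN(C)C#N` and `C=C=C(O)N(C)C#N`. The reaction energy in electronic energy between the minima at the two ends of the path at ωB97M-V/def2-TZVP//B3LYP-D3(BJ)/def2-SVP in the gas phase for the hydrogen member, 25.8 kcal/mol, is lower than that for the hydroxy member, 31.6 kcal/mol.

Now the charges, beginning at the atom that receives the cyano group. The charge on N6 at the transition state of the hydroxy member, -0.10 e, is more negative than that at the transition state of the hydrogen member, -0.07 e. Then the atom that gives the cyano group up. The charge on C4 at the transition state of the hydrogen member, -0.12 e, is more positive than that at the transition state of the hydroxy member, -0.20 e. Does the charge on C4 go along with the barrier here? In this pair the lower barrier in electronic energy above the minimum at the reactant end of the path at ωB97M-V/def2-TZVP//B3LYP-D3(BJ)/def2-SVP in the gas phase goes with the more negative charge on C4 at the transition state.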